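The forecaster's first thought on seeing the structures was to ask what kind of step stood on the page. The drawing is this: `C1N(C(C[N:5](CCC[CH2:7][Br:6])C1)=O)CC(N1CC(N([C@H](C1)CCc1ccccc1)Cc1cc(C(F)(F)F)ccc1)=O)=O>>c1(cc(CN2[C@@H](CCc3ccccc3)CN(CC2=O)C(=O)CN2C(C[N+:5]3(CC2)CCC[CH2:7]3)=O)ccc1)C(F)(F)F.[Br-:6]`. As drawn, the step is a cyclisation in which an amine drives out bromide from its own chain. What can be read off before any calculation? N5 sits in a six-membered ring and carries a four-carbon chain, and C7 at the tip of that chain holds Br6. The bonds that must change are two: N5-C7 forms and C7-Br6 breaks. The product carries a new five-membered ring, a positive formal charge on N5 and a separate bromide ion.

What would have to be weighed to reach a barrier? The forecaster reasoned that two neutral groups would become a cation and an anion with nothing around them to stabilize the charges. It expected a late transition state with much of the charge on the departing bromine. The forecaster thought the closure of a five-membered ring would be favourable. It reasoned that the chain could reach a nearly collinear approach and that few rotors would be frozen. The forecaster judged that a primary carbon and a good leaving group would help as well. It also thought that amide dipoles and acidic hydrogens might help hold the departing bromide. Against this, the forecaster argued that the nearby lactam carbonyl would weaken the nucleophile somewhat. The forecaster concluded with one figure for the barrier. It expected the late character to stretch C7-Br6. It expected N5-C7 to be fairly short and slightly longer than in an intermolecular case because of the constraint of the ring.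

What stands behind the numbers that answer this? A neural network potential named OrbMol v2 gave geometries and energies. For the energies here, the scale is gas-phase free energy (Grimme's treatment of low modes, at 298 K and 1 atm), from the reactant-side minimum, if nothing else is said.

How high is the climb? The computation shows a barrier of 25.2 kcal/mol. The blind forecast of 23.0 kcal/mol for the barrier was 2.2 kcal/mol too low. The path was followed from one starting conformer.

And how does the product side compare with the reactant side? Here the figure is a reaction energy of 3.5 kcal/mol, from start to end of the path, with the products still together as an ion pair.

What do the two changing bonds look like at the transition state? One convention comes first: the bond orders are Wiberg's, computed with GFN2-xTB. The breaking bond needs a reference, so take the reactant, with C7-Br6 at 1.96 Å at the start of the path. The saddle point has C7-Br6 with a bond order of 0.55 in the transition state and C7-Br6 measuring 2.50 Å at the saddle point. The guess of 2.50 Å for C7-Br6 came out right to the printed digit.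

What of the forming bond? The product has N5-C7 at 1.53 Å at the path's end. The saddle point has N5-C7 with a bond order of 0.32 at the saddle and N5-C7 measuring 2.06 Å at the saddle point. The forecast of 2.05 Å for N5-C7 turned out 0.01 Å too short. The potential stands in for ωB97M-V with def2-TZVPD. The uphill reaction energy belongs to the gas phase. A polar solvent stabilises the ammonium and bromide ions, and there such a ring closure runs downhill.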